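The bonds to be made in `C/[N:9]=[N+:1](\C)[N-:8]C(=O)C(F)(F)F.C/[CH:4]=[CH:2]/CC#N>>C[N:9]1[N:1](C)[N:8](C(=O)C(F)(F)F)[C@H:2](CC#N)[C@H:4]1C` are N9-C4 and N8-C2. As drawn, from left to right, this step is a 1,3-dipolar cycloaddition of an azimine to an alkene.

The azimine is a chain of three nitrogen atoms, N9, N1 and N8. N9 bears a methyl group and is joined to N1 by a double bond. N1, the central atom of the chain, bears a second methyl group and carries the formal positive charge. N8 carries the formal negative charge and bears a trifluoroacetyl group: the carbonyl carbon is attached directly to N8, and the trifluoromethyl group stands on that carbonyl carbon.

The alkene is a nitrile with an internal double bond, C4-C2. C4 bears a methyl group and one hydrogen. C2 bears one hydrogen and a cyanomethyl group, so a methylene carbon stands between C2 and the cyano group. The methyl group and the cyanomethyl group are drawn trans across C4-C2.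

The two ends of the nitrogen chain meet the two alkene carbons: N9 is joined to C4, the carbon with the methyl group, and N8 is joined to C2, the carbon with the cyanomethyl group. In the same step, N9-N1 drops to a single bond and C4-C2 drops to a single bond. New in the product is a saturated five-membered ring of three nitrogen atoms and two carbon atoms, with no formal charge on any nitrogen. C4 and C2 are now stereocentres.

Gas phase, electronic energies, barriers from the separated molecules; the geometries come from B3LYP-D3(BJ)/def2-SVP. The transition state computed for this step is the endo one. This step's barrier is 15.8 kcal/mol at M06-2X/def2-TZVP and 14.7 kcal/mol at ωB97M-V/def2-TZVP: it moves by -1.1 kcal/mol. In its class, 162 steps computed alike, the same change comes to -0.6 kcal/mol in the median and to between -1.4 kcal/mol and +0.2 kcal/mol in eight of ten: this step lies inside that span. What to allow for on a next step of this class computed alike: 0.8 kcal/mol around the barrier at M06-2X/def2-TZVP with the class's median added, as in eight of ten or more of these steps. This step's own sum, 15.2 kcal/mol, misses its barrier at ωB97M-V/def2-TZVP by 0.5 kcal/mol: within the allowance; with nothing added the two barriers lie 1.1 kcal/mol apart; this step is one of the 162 steps counted.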